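Student: In `CO[C:8](C)=[C:6]=O.CCC[CH:5]=[O:7]>>CCC[C@H:5]1[C@:8](C)(OC)[C:6](=O)[O:7]1`, which bonds have to be made, and which are lost?

Tutor: Two bonds have to be made, C8-C5 and C6-O7. The step drawn here, read from left to right, is a [2+2] cycloaddition of a ketene with a carbonyl compound to a beta-lactone. C8-C6 drops to a single bond, and C5-O7 drops to a single bond.

Take the left side of the arrow atom by atom. In the ketene, C6 is the middle carbon, double-bonded to C8 on one side and to an oxygen atom on the other. C8 carries a methoxy group and a methyl group, and it has no hydrogen. The partner is an aldehyde of four carbons: C5 is its carbonyl carbon, double-bonded to O7, and it carries one hydrogen and a propyl chain.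

On the right side stands one molecule, which holds a four-membered ring. The members of that ring are C5, C8, C6 and O7, in that order. C5 and C8 are the two drawn stereocentres, each with a defined configuration, and C6 is the carbonyl carbon of the ring, double-bonded to the oxygen atom it carried in the ketene.

Each reaction energy is taken between the separate, relaxed molecules of the two sides; all energies are electronic energies in the gas phase; the geometries come from B3LYP-D3(BJ)/def2-SVP and stay the same at both levels. From B3LYP-D3(BJ)/def2-SVP to B3LYP-D3(BJ)/def2-TZVP this step's reaction energy goes from -41.4 kcal/mol to -35.5 kcal/mol: the reaction energy shifts by +5.9 kcal/mol. For this class (383 counted steps), the median shift is +6.3 kcal/mol, with eight of ten between +5.4 kcal/mol and +7.4 kcal/mol; this step, one of those counted, lies inside that span. For a further step of this class, add 6.3 kcal/mol to its reaction energy at B3LYP-D3(BJ)/def2-SVP to estimate the one at B3LYP-D3(BJ)/def2-TZVP, with a margin of 1.1 kcal/mol, as far as that span reaches from the median; it is the shift's spread that the margin measures: how near either level comes to the true value is another matter. This step by the rule: -41.4 kcal/mol plus 6.3 kcal/mol comes to -35.1 kcal/mol; the calculation at B3LYP-D3(BJ)/def2-TZVP has -35.5 kcal/mol, a gap of 0.4 kcal/mol, inside the margin. With the geometries unchanged, a better level, ωB97M-V/def2-TZVP, gives this step a reaction energy of -43.3 kcal/mol.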